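`C[C@@H]1[C@@H](CO)[C@@H:4]2[N:7]=[N:2][C@@:6]1(C)[N:8]=[N:3]2>>C[C@@H]1[C@@H](CO)[CH:4]=[N:7][N:2]=[C:6]1C.[N:3]#[N:8]`

`C[C@@H]1[C@@H]([N+](=O)[O-])[C@@H:4]2[N:7]=[N:2][C@@:6]1(C)[N:8]=[N:3]2>>C[C@@H]1[C@@H]([N+](=O)[O-])[CH:4]=[N:7][N:2]=[C:6]1C.[N:3]#[N:8]`

The pair shown is made of two reactions of a single class: each time, from left to right as drawn, a retro-Diels-Alder loss of dinitrogen from the bridged adduct of an azine and an alkene or allene.

One group separates the two structures: the hydroxymethyl member carries a hydroxymethyl group on the ring carbon where the nitro member carries a nitro group. On the left-hand side of each reaction stands one bridged molecule, in which the bridgehead atoms C4 and C6 are joined by three bridges: the two nitrogen atoms N7 and N2, the two nitrogen atoms N3 and N8, and two ring carbons. On the right-hand side stand two molecules: a six-membered ring built from C4, N7, N2, C6 and the same two ring carbons, and dinitrogen, made of N3 and N8. In both members C6-N8 and N3-C4 break, and the right-hand side has neither. C6-N2 rises to a double bond, and C4-N7 rises to a double bond. N7-N2 drops to a single bond. N8-N3, drawn double on the left-hand side, is drawn triple on the right-hand side. The changed group stands on a ring carbon bonded to C4, which places it next to an atom whose bonds change, and on neither of the labelled atoms. On the right-hand side it stands on that same carbon, again next to C4, which there carries the double bond to N7.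

Right-hand side less left-hand side, taken between the separate, relaxed molecules of the two sides: that is either member's reaction energy; the reaction energies compared are electronic ones, for the gas phase; at neither level is a structure relaxed again: reactants and products stand as optimised at B3LYP-D3(BJ)/def2-SVP; lower means further towards the negative; at 1.0 kcal/mol or less apart, two reaction energies are too close to call.

At B3LYP-D3(BJ)/def2-SVP the hydroxymethyl member shows a reaction energy of -30.7 kcal/mol, the nitro member one of -33.9 kcal/mol: the nitro member is lower in reaction energy by 3.2 kcal/mol.

At ωB97M-V/def2-TZVP, -35.0 kcal/mol is computed as the reaction energy of the hydroxymethyl member, -36.7 kcal/mol as that of the nitro member; the difference comes to 1.7 kcal/mol, and the lower value belongs to the nitro member.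

Run the nitro member's reaction forwards and the hydroxymethyl member's backwards, on paper: the energy of that exchange is the nitro member's reaction energy less the hydroxymethyl member's.

As the level changes, the hydroxymethyl member's reaction energy shifts by -4.3 kcal/mol, the nitro member's by -2.8 kcal/mol; with its sign, the difference is -3.2 kcal/mol before and -1.7 kcal/mol after the change, 1.5 kcal/mol apart.

Within the class (416 counted pairs from 385 reactions), a pair's difference changes by a median of 0.2 kcal/mol, against 3.1 kcal/mol for a reaction energy alone, both as sizes; in eight pairs out of ten the change is 0.5 kcal/mol or less; of 191 pairs with a lower member at B3LYP-D3(BJ)/def2-SVP, that member is still the lower at ωB97M-V/def2-TZVP in 168, the other one in none, and the call is too close in 23; this pair is one of the pairs counted for the class.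

For one more pair from the class, take the difference at ωB97M-V/def2-TZVP to be its value at B3LYP-D3(BJ)/def2-SVP: within 0.5 kcal/mol of that value eight times out of ten; the ranking is kept in 168 of 191 ranked pairs; a difference changes by 0.2 kcal/mol in the median, a reaction energy on its own shifts by 3.1 kcal/mol: at least twice as much; whether either level is right in itself, these counts do not say.

Held against that rule, this pair's difference changes by 1.5 kcal/mol, outside the rule's 0.5 kcal/mol; the nitro member stays the lower member, at B3LYP-D3(BJ)/def2-SVP and at ωB97M-V/def2-TZVP.

How often such an estimate holds was counted on some computed cases of the class; for further cases it may hold less often.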